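`C[C:4](=O)[O:2]/[CH:6]=[N:8]/C1OCCO1`

On the left, an acetyl group sits on oxygen O2 and a dioxolane ring sits on nitrogen N8, with a single carbon, C6, between them: `C[C:4](=O)[O:2]/[CH:6]=[N:8]/C1OCCO1>>C[C:4](=O)[N:8](C1OCCO1)[CH:6]=[O:2]`. As drawn, from left to right, this step is a Mumm rearrangement.

The reactant has one ring, the dioxolane. That ring has five atoms, two of them oxygens. N8 is bonded to the ring carbon that lies between those two oxygens. The acetyl carbon C4 carries a methyl group and a carbonyl oxygen, and it is bonded to O2 as well. O2 links C4 to C6, a carbon with one hydrogen on it, and C6 is joined to N8 by a double bond. The reactant holds one carbonyl group, the acetyl one.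

The product is an imide. In it, N8 is bonded to three carbons: C4, C6 and the ring carbon. An acetyl group and a formyl group both stand on N8, and the dioxolane ring is the third substituent there. On the product side, N8-C4 is a new bond, and O2-C4 is lost. C6-O2 rises to a double bond, and O2 is the formyl oxygen of the product. C6-N8 drops to a single bond.

Each reaction energy is taken between the reactant and the product, each at its lowest located minimum; one set of geometries, optimised at B3LYP-D3(BJ)/def2-SVP, serves both levels; the energies are electronic, in the gas phase. The reaction energy of this step is -12.6 kcal/mol at B3LYP/def2-SVP, -15.4 kcal/mol at B3LYP-D3(BJ)/def2-SVP; the shift is -2.8 kcal/mol. In this class, with 147 steps counted, shifts run from -3.3 kcal/mol to -1.1 kcal/mol in eight cases of ten, with a median of -2.5 kcal/mol; among those counted, this step lies inside that span. For a further step in this class, take 2.5 kcal/mol off its reaction energy at B3LYP/def2-SVP to estimate the one at B3LYP-D3(BJ)/def2-SVP, with a margin of 1.4 kcal/mol, that span's farthest reach from its median; it is the shift's spread that the margin measures: how near either level comes to the true value is another matter. Worked on this step, -12.6 kcal/mol less 2.5 kcal/mol makes -15.1 kcal/mol; the calculation at B3LYP-D3(BJ)/def2-SVP has -15.4 kcal/mol, a gap of 0.3 kcal/mol, inside the margin.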